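Which bonds have to be made and broken in `CC1(C2CC2)CC[C:4](=[O+:6][O-:2])CC1>>CC1(C2CC2)CC[C:4]2(CC1)[O:6][O:2]2`? C4-O2 forms, and C4-O6 drops to a single bond. The two oxygens stay joined to each other. The formal charges on O6 and O2 are absent from the product. The product carries a three-membered ring of one carbon and two oxygens. The six-membered ring, with a methyl group and a cyclopropyl group on the carbon opposite C4, stands in both structures.

As drawn, from left to right, this step is a closure of a carbonyl oxide to a dioxirane.

Where do the structures behind the numbers come from? The saddle point and the minima on both sides were optimised at B3LYP-D3(BJ)/def2-SVP, and each other level is a single point on those geometries. How high is the barrier of this step, what is its reaction energy, and how far does each number differ from level to level?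

The setting, unless another is named: electronic energy, B3LYP-D3(BJ)/def2-SVP, the gas phase, with a barrier measured from the reactant at its lowest located minimum. The calculation finds a barrier of 21.8 kcal/mol at B3LYP-D3(BJ)/def2-SVP in the gas phase, in electronic energy, above the reactant at its lowest located minimum. For the two ends of the step it gives a reaction energy of -20.6 kcal/mol at B3LYP-D3(BJ)/def2-SVP in the gas phase, in electronic energy, between the reactant and the product, each at its lowest located minimum.

The next level to ask is ωB97X-D/def2-SVP. What does it say of this saddle point? Single points on those geometries yield a barrier of 23.1 kcal/mol at ωB97X-D/def2-SVP//B3LYP-D3(BJ)/def2-SVP in the gas phase, in electronic energy, above the reactant at its lowest located minimum. The two ends of the step stand at a reaction energy of -24.8 kcal/mol at ωB97X-D/def2-SVP//B3LYP-D3(BJ)/def2-SVP in the gas phase, in electronic energy, between the reactant and the product, each at its lowest located minimum. In electronic energy in the gas phase, the change from B3LYP-D3(BJ)/def2-SVP to ωB97X-D/def2-SVP//B3LYP-D3(BJ)/def2-SVP raises the barrier, counted from the reactant at its lowest located minimum, by 1.3 kcal/mol.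

Now the basis set changes, and the level is ωB97X-D/6-311+G(d,p). What stands there? Single points on the same geometries yield a barrier of 22.1 kcal/mol at ωB97X-D/6-311+G(d,p)//B3LYP-D3(BJ)/def2-SVP in the gas phase, in electronic energy, above the reactant at its lowest located minimum. For the two ends the calculation has a reaction energy of -21.8 kcal/mol at ωB97X-D/6-311+G(d,p)//B3LYP-D3(BJ)/def2-SVP in the gas phase, in electronic energy, between the reactant and the product, each at its lowest located minimum. In electronic energy in the gas phase, the change from B3LYP-D3(BJ)/def2-SVP to ωB97X-D/6-311+G(d,p)//B3LYP-D3(BJ)/def2-SVP moves the barrier, counted from the reactant at its lowest located minimum, by 0.3 kcal/mol: the two values count as about the same.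

One level remains, M06-2X/def2-TZVP. What does it give for the same structures? On those geometries the single points come to a barrier of 21.4 kcal/mol at M06-2X/def2-TZVP//B3LYP-D3(BJ)/def2-SVP in the gas phase, in electronic energy, above the reactant at its lowest located minimum. The two ends of the step stand at a reaction energy of -26.4 kcal/mol at M06-2X/def2-TZVP//B3LYP-D3(BJ)/def2-SVP in the gas phase, in electronic energy, between the reactant and the product, each at its lowest located minimum. In electronic energy in the gas phase, the change from B3LYP-D3(BJ)/def2-SVP to M06-2X/def2-TZVP//B3LYP-D3(BJ)/def2-SVP moves the barrier, counted from the reactant at its lowest located minimum, by 0.4 kcal/mol: the two values count as about the same.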